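`C[CH:3]=[N+:6]=[N-:4].CCOC(=O)[CH:2]=[C:9](C)C`

The ring in which the bonds change has five atoms: C3, N6, N4, C2 and C9. Three of them come from the diazo compound `C[CH:3]=[N+:6]=[N-:4]`, where C3 carries a methyl group and a hydrogen, N6 bears the formal positive charge and N4 the formal negative charge. The other two come from the alkene `CCOC(=O)[CH:2]=[C:9](C)C`, where C2 carries the ester group and a hydrogen and C9 carries two methyl groups. The step as drawn is `C[CH:3]=[N+:6]=[N-:4].CCOC(=O)[CH:2]=[C:9](C)C>>CCOC(=O)[C@H:2]1[N:4]=[N:6][C@H:3](C)[C:9]1(C)C`. As drawn, from left to right, this step is a 1,3-dipolar cycloaddition of a diazo compound to an alkene.

Two bonds form: C3-C9 joins the carbon of the diazo compound to the alkene carbon with the two methyl groups, and N4-C2 joins the terminal nitrogen to the carbon with the ester group. These two new bonds link the alkene to both ends of the unit C3, N6, N4, so a ring closes. C3-N6 drops to a single bond, and C9-C2 drops to a single bond. N6-N4 is drawn double on both sides, and the formal charges on N6 and N4 are gone from the drawn product `CCOC(=O)[C@H:2]1[N:4]=[N:6][C@H:3](C)[C:9]1(C)C`. In that product, C9 stands between C2 and C3, and the two nitrogen atoms are neighbours in the ring. The ester group on C2 and the methyl groups on C3 and C9 stand outside the ring and change no bond in the drawing.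

Two conventions apply to all that comes next. Energies are given in electronic energy at B3LYP-D3(BJ)/def2-SVP in the gas phase and a barrier is counted from the complex of the two partners, unless something else is named. The charges are IAO charges and the bond orders are of Wiberg's kind, in the IAO basis.

Where does the transition state lie? The transition state is reached at 36% of the stretch of the path in which the bonds change. The atoms to look at there are C3 with C9 and N4 with C2. 36% of the way along the stretch of the path in which the bonds change, the electronic energy at B3LYP-D3(BJ)/def2-SVP in the gas phase lies 16.9 kcal/mol above the complex of the two partners; C3-C9 measures 2.17 Å (bond order 0.39), N4-C2 measures 2.41 Å (0.23). What barrier does the step carry? The step carries a 16.9 kcal/mol barrier above the complex of the two partners, in electronic energy at B3LYP-D3(BJ)/def2-SVP in the gas phase. Beside it stands an 18.0 kcal/mol barrier above the complex of the two partners, in electronic energy at ωB97M-V/def2-TZVP//B3LYP-D3(BJ)/def2-SVP in the gas phase.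

How far have the bond changes come at the transition state? Judged by how far the bond changes have come at the transition state, 33% on average (under 40% early, over 60% late), the transition state is early; the per cent of the stretch says where it lies on the way, which is another measure. The path runs in one stage.

The atoms to look at next are again C3, C9, N4 and C2, now at a point beyond the transition state. 74% of the way along the stretch of the path in which the bonds change, the electronic energy at B3LYP-D3(BJ)/def2-SVP in the gas phase lies 1.4 kcal/mol below the complex of the two partners; C3-C9 measures 1.66 Å (bond order 0.88), N4-C2 measures 2.03 Å (0.62). At 74% of that stretch the path is not yet at its end: the energy there lies 19.5 kcal/mol above the minimum at the product end of the path. The step has a -20.9 kcal/mol reaction energy between the minima at the two ends of the path, in electronic energy at B3LYP-D3(BJ)/def2-SVP in the gas phase. This step's reaction energy is better taken from ωB97M-V/def2-TZVP, which on the same geometries gives -30.9 kcal/mol.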